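Look at what sits on the reacting atoms in `O=C(c1cccc([C:3]#[N+:5][S-:7])c1)C(F)(F)F.[CH:8]#[CH:4]>>O=C(c1cccc(-[c:3]2[n:5][s:7][cH:4][cH:8]2)c1)C(F)(F)F`. C3 carries a benzene ring, and that ring holds a trifluoroacetyl group in the meta position. C3 is joined to N5 by a triple bond, N5 bears the formal plus charge, and S7 bears the formal minus. The partner has one hydrogen on C8 and one on C4, and nothing else.

As drawn, from left to right, this step is a 1,3-dipolar cycloaddition of a nitrile sulfide to an alkyne.

Which bonds must form? C3-C8 forms and S7-C4 forms. The product holds a five-membered ring.

How high a climb should you expect from the structures alone? The forecaster reasoned that the trifluoroacetyl group would lower the frontier orbitals of the dipole a little. It thought of nitrile sulfides as soft dipoles with a weak nitrogen-sulfur bond. The forecaster expected a small orbital gap to acetylene, and that should keep the barrier down. It reasoned that two pi bonds would become two sigma bonds, and that a fragile dipole would end up in a ring. The forecaster concluded that the step should run strongly downhill.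

Now you need a convention. Barriers are counted from the separated molecules; unless something else is named they are given in electronic energy, in the gas phase, at ωB97M-V/def2-TZVP//B3LYP-D3(BJ)/def2-SVP.

The calculation gives the step a 9.5 kcal/mol barrier in electronic energy above the separated molecules at ωB97M-V/def2-TZVP//B3LYP-D3(BJ)/def2-SVP in the gas phase. The blind forecast of 14.0 kcal/mol for the barrier in electronic energy above the separated molecules at ωB97M-V/def2-TZVP//B3LYP-D3(BJ)/def2-SVP in the gas phase came out 4.5 kcal/mol too high.

But what does "the barrier" mean? Walk up the kinds of energy, and you meet a 10.3 kcal/mol barrier in electronic energy with zero-point energy above the separated molecules at ωB97M-V/def2-TZVP//B3LYP-D3(BJ)/def2-SVP in the gas phase.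

The enthalpy of activation is the heat content of the saddle point minus that of the separated molecules, with zero-point and thermal energy counted in. For this step you get a 9.6 kcal/mol barrier in enthalpy above the separated molecules at ωB97M-V/def2-TZVP//B3LYP-D3(BJ)/def2-SVP in the gas phase.

Free energy comes next, with a 20.3 kcal/mol barrier in free energy (harmonic, 1 atm) above the separated molecules at ωB97M-V/def2-TZVP//B3LYP-D3(BJ)/def2-SVP in the gas phase. Treat the low modes another way and you find a 20.6 kcal/mol barrier in free energy (low modes after Grimme, 1 atm) above the separated molecules at ωB97M-V/def2-TZVP//B3LYP-D3(BJ)/def2-SVP in the gas phase. Change the standard state and you have an 18.5 kcal/mol barrier in free energy (harmonic, 1 M) above the separated molecules at ωB97M-V/def2-TZVP//B3LYP-D3(BJ)/def2-SVP in the gas phase. Do both and you arrive at an 18.7 kcal/mol barrier in free energy (low modes after Grimme, 1 M) above the separated molecules at ωB97M-V/def2-TZVP//B3LYP-D3(BJ)/def2-SVP in the gas phase. How does that look as a shift? Going from electronic energy to free energy (harmonic, 1 M) at B3LYP-D3(BJ)/def2-SVP in the gas phase raises the barrier, counted from the separated molecules, by 8.9 kcal/mol.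

Now keep the geometries and change the method. Keeping the structures of the saddle point and of the minima on both sides as B3LYP-D3(BJ)/def2-SVP gave them, the barrier in electronic energy above the separated molecules in the gas phase is 5.5 kcal/mol at B3LYP-D3(BJ)/def2-SVP, 11.1 kcal/mol at B3LYP/6-31G(d), 11.1 kcal/mol at ωB97X-D/def2-TZVP and 9.5 kcal/mol at ωB97M-V/def2-TZVP. Take the shifts one at a time. In electronic energy in the gas phase, the change from B3LYP-D3(BJ)/def2-SVP to B3LYP/6-31G(d)//B3LYP-D3(BJ)/def2-SVP raises the barrier, counted from the separated molecules, by 5.6 kcal/mol. For the other range of functionals on offer, in electronic energy in the gas phase, the change from B3LYP-D3(BJ)/def2-SVP to ωB97X-D/def2-TZVP//B3LYP-D3(BJ)/def2-SVP raises the barrier, counted from the separated molecules, by 5.6 kcal/mol.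

What does a continuum around the molecules do? Going from the gas phase to a conductor-like polarizable continuum model of toluene at B3LYP-D3(BJ)/def2-SVP, in electronic energy, raises the barrier, counted from the separated molecules, by 1.4 kcal/mol, and going from the gas phase to the SMD (solvation model based on density) continuum model of toluene at B3LYP-D3(BJ)/def2-SVP, in electronic energy, raises the barrier, counted from the separated molecules, by 1.6 kcal/mol. Take the other medium. Going from the gas phase to a conductor-like polarizable continuum model of acetonitrile at B3LYP-D3(BJ)/def2-SVP, in electronic energy, raises the barrier, counted from the separated molecules, by 2.6 kcal/mol, and going from the gas phase to the SMD (solvation model based on density) continuum model of acetonitrile at B3LYP-D3(BJ)/def2-SVP, in electronic energy, raises the barrier, counted from the separated molecules, by 2.4 kcal/mol.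

Where does the step lead? The blind forecast of -60.0 kcal/mol for the reaction energy in electronic energy between the separate, relaxed molecules of the two sides at ωB97M-V/def2-TZVP//B3LYP-D3(BJ)/def2-SVP in the gas phase came out 31.1 kcal/mol too high. The two sides have a reaction energy of -91.1 kcal/mol in electronic energy between the separate, relaxed molecules of the two sides at ωB97M-V/def2-TZVP//B3LYP-D3(BJ)/def2-SVP in the gas phase. The path has a reaction energy of -85.4 kcal/mol in electronic energy between the minima at the two ends of the path at ωB97M-V/def2-TZVP//B3LYP-D3(BJ)/def2-SVP in the gas phase. The same path shows a reaction energy of -77.2 kcal/mol in electronic energy between the minima at the two ends of the path at B3LYP-D3(BJ)/def2-SVP in the gas phase.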